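`Clc1ccc([C:6]([CH:2]=[C:7]=[O:3])=[O:4])cc1.C1C[C:9](=[O:5])C1>>Clc1ccc([C:6]2=[CH:2][C:7](=[O:3])[O:5][C:9]3(CCC3)[O:4]2)cc1`

`N#CC[C:6](=[O:4])[CH:2]=[C:7]=[O:3].C1C[C:9](=[O:5])C1>>N#CC[C:6]1=[CH:2][C:7](=[O:3])[O:5][C:9]2(CCC2)[O:4]1`

One class holds both reactions shown: taken from left to right as drawn, either one is a [4+2] cycloaddition of an alpha-oxoketene with a carbonyl compound to a 1,3-dioxin-4-one.

One group on C6 is all that separates the 4-chlorophenyl member from the cyanomethyl member: the one carries a 4-chlorophenyl group there, the other a cyanomethyl group. In both members the left-hand side holds two molecules. One is the ketene, with C2 double-bonded to C7 and joined to the ketone carbon C6, which carries O4. The other is cyclobutanone, with its carbonyl made up of C9 and O5. The right-hand side is one molecule with a six-membered dioxinone ring and a cyclobutane ring. The dioxinone ring runs through C6, C2, C7, O5, C9 and O4, and C9 is shared with the cyclobutane ring. Two bonds are new on the right-hand side: O4-C9 and C7-O5. No pair of bonded atoms comes apart. O4-C6, C2-C7 and C9-O5 each drops to a single bond, and C6-C2 rises to a double bond. The changed group is bonded directly to C6 on both sides, so it sits on an atom whose bonds change, and that atom is joined to O4 and C2. In the 4-chlorophenyl member the attached atom is a carbon of the benzene ring, with the chlorine across that ring. In the cyanomethyl member the attached atom is the methylene carbon, which bears the cyano group.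

Reactants and products keep the structures optimised at B3LYP-D3(BJ)/def2-SVP, at whichever level their energy is computed; a reaction energy is, for both members, the difference between the separate, relaxed molecules of the two sides, left-hand side subtracted from right-hand side; reaction energies are ranked with their signs, the more negative being the lower, and not ranked at 1.0 kcal/mol or less apart; only the level changes; the reaction energies stay electronic and in the gas phase.

At M06-2X/def2-TZVP the reaction energy of the 4-chlorophenyl member is -31.2 kcal/mol and that of the cyanomethyl member -29.5 kcal/mol, so that the 4-chlorophenyl member lies 1.7 kcal/mol lower.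

For the reaction energy at ωB97M-V/def2-TZVP the calculation returns -29.3 kcal/mol for the 4-chlorophenyl member and -27.8 kcal/mol for the cyanomethyl member; the difference comes to 1.5 kcal/mol, and the lower value belongs to the 4-chlorophenyl member.

The cyanomethyl member's reaction energy less the 4-chlorophenyl member's equals the energy of an exchange on paper, in which the cyanomethyl member's reaction runs forwards and the 4-chlorophenyl member's backwards.

As the level changes, the 4-chlorophenyl member's reaction energy shifts by +1.9 kcal/mol, the cyanomethyl member's by +1.7 kcal/mol: the difference goes from +1.7 kcal/mol to +1.5 kcal/mol, a change of 0.2 kcal/mol.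

Within the class (824 counted pairs from 468 reactions), by size, reaction energies shift by 1.9 kcal/mol in the median and differences change by 0.3 kcal/mol; eight in ten differences change by no more than 0.5 kcal/mol; ranking is possible at M06-2X/def2-TZVP for 567 pairs: at ωB97M-V/def2-TZVP the ranking comes out the same in 527, opposite in none, too close to call in 40; that count includes this pair.

On a further pair from this class, estimate the difference at ωB97M-V/def2-TZVP by the one at M06-2X/def2-TZVP; eight times out of ten the two lie within 0.5 kcal/mol; of the 567 ranked pairs the ranking survives in 527; the 0.3 kcal/mol of a difference compares with 1.9 kcal/mol for a reaction energy on its own: at least double; the 0.5 kcal/mol reflects how the differences scatter, not how accurate either level is.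

Carried over unchanged, this pair's difference would be off by 0.2 kcal/mol, within the 0.5 kcal/mol allowed; the ranking is the same both times: the 4-chlorophenyl member lies lower at M06-2X/def2-TZVP and at ωB97M-V/def2-TZVP.

How often such an estimate holds was counted on some computed cases of the class; for further cases it may hold less often.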